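Student: How much does the barrier of this step depend on the kind of calculation, and what should I allow for on a next step of its class?

Tutor: Let us begin with the groups on the reacting atoms, reading them off the reaction as drawn, `C[C:2]#[N+:4][CH-:6]/[C:5](C)=[N:3]/c1ccc(C(F)(F)F)cc1>>C[c:2]1[n:4][cH:6][c:5](C)[n:3]1-c1ccc(C(F)(F)F)cc1`. As drawn, from left to right, this step is a ring closure of a C-imidoyl nitrile ylide to an imidazole.

C2 carries a methyl group, and C5 carries a second one. N3 carries a phenyl ring with a trifluoromethyl group para to the nitrogen. C6 carries one hydrogen, and its two other neighbours are N4 and C5. N4 has no substituent of its own: it is bonded to C2 and C6 alone.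

The formal charges stand on neighbouring atoms: N4 bears the positive charge, C6 the negative one, and the molecule as a whole is neutral. C2 is triply bonded to N4, and C5 is doubly bonded to N3. The reactant is therefore an open chain of five atoms, C2, N4, C6, C5 and N3, with C2 and N3 at its two ends.

One bond has to form, and it joins those ends: C2-N3 closes the ring. No bond breaks. Written with localised bonds, the rest of the chain changes as well: C6-C5 rises to a double bond, C5-N3 drops to a single bond, and C2-N4 drops from a triple to a double bond.

What is new in the product is a five-membered ring with no formal charges, in which N3 is bonded to C2, C5 and the phenyl ring.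

Both barriers are electronic energies in the gas phase, counted from the reactant at its lowest located minimum, on geometries from B3LYP-D3(BJ)/def2-SVP. This step's barrier reads 1.2 kcal/mol at B3LYP-D3(BJ)/def2-SVP and 0.8 kcal/mol at ωB97M-V/def2-TZVP, a move by -0.4 kcal/mol. Of its class 40 steps are computed alike: for them that move has a median of -0.5 kcal/mol, and eight of ten lie between -0.9 kcal/mol and +1.0 kcal/mol: this step lies inside that span. The class's median move, -0.5 kcal/mol, is small: what counts on a next step of this class computed alike is the allowance: the barrier at B3LYP-D3(BJ)/def2-SVP with the median added came within 1.5 kcal/mol of the barrier at ωB97M-V/def2-TZVP in eight of ten or more of these steps. On this step itself 1.2 kcal/mol with the median added gives 0.7 kcal/mol, 0.1 kcal/mol from the 0.8 kcal/mol at ωB97M-V/def2-TZVP: within that allowance; with nothing added the two barriers lie 0.4 kcal/mol apart; this step is itself among the 40 steps counted.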